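`[C-:6]#[O+:1].C=C[C:9](=O)[N:7](N)O`

Begin with what the drawings alone allow. In both members carbon monoxide, `[C-:6]#[O+:1]`, meets an amide whose nitrogen N7 carries an amino group and a hydroxy group. The vinyl member is `[C-:6]#[O+:1].C=C[C:9](=O)[N:7](N)O>>C=C[C:9](=O)[C:6](=[O:1])[N:7](N)O`; the iminomethyl (cis) member is `[C-:6]#[O+:1].[H]/N=C\[C:9](=O)[N:7](N)O>>[H]/N=C\[C:9](=O)[C:6](=[O:1])[N:7](N)O`. C6 enters between the acyl carbon C9 and N7. C9-C6 forms, N7-C6 forms, and N7-C9 breaks. In the product C6 has its oxygen O1 on one side and two new neighbours on the others.

What has been changed? Only the group on C9: a vinyl group in one member, an iminomethyl group with a cis hydrogen in the other. The terminal methylene is replaced by an imine nitrogen bearing one hydrogen. The varied group sits directly on C9, an atom that acquires one bond and gives up another. What does that exchange do to the barrier? How does C9 look at each saddle point, and its two changing bonds? Where does each reaction come out in energy?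

An energy needs its convention before it means anything: energies are given in electronic energy at B3LYP-D3/TZVP in the gas phase, unless something else is named, and a barrier is counted from the separate reactants, each as the data set optimised it on its own. The energies are the RGD1 data set's own, at B3LYP-D3/TZVP; the set assigned each saddle point to its reaction with a trained classifier and reports no path followed from any of them at a DFT level; bond orders and charges are ours, at B3LYP-D3(BJ)/def2-SVP on the data set's geometries. With that fixed, from the vinyl member to the iminomethyl (cis) member the barrier in electronic energy at B3LYP-D3/TZVP in the gas phase (above the separate reactants, each as the data set optimised it on its own) goes down by 1.3 kcal/mol, from 53.8 kcal/mol to 52.5 kcal/mol.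

Now the saddle points, one bond at a time. The atoms C6, C9 and N7 make a three-membered ring there, with O1 outside it. A word on how far a bond has changed also needs a definition: the bond orders are of Wiberg's kind, in the IAO basis and the charges are IAO charges, at B3LYP-D3(BJ)/def2-SVP on the data set's geometries. The group stands on C9. The bond to ask about next is C9-C6. The optimised saddle point of the vinyl member has a C9-C6 distance of 1.59 Å at the transition state of the vinyl member, and at the transition state of the vinyl member, C9-C6 is further along than N7-C6. Its counterpart shows a C9-C6 distance of 1.56 Å at the transition state of the iminomethyl (cis) member, and at the transition state of the iminomethyl (cis) member, C9-C6 is further along than N7-C6.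

The other bond at C9 is N7-C9. How does it stand against the new carbon-carbon bond? For one member, at the transition state of the vinyl member, C9-C6 is further along than N7-C9; for the other, at the transition state of the iminomethyl (cis) member, N7-C9 is less advanced than C9-C6. And the two bonds to N7, set against each other in length? In the computed geometries, N7-C9 at the transition state of the vinyl member, 1.71 Å, is shorter than N7-C6, 1.84 Å, and N7-C9 at the transition state of the iminomethyl (cis) member, 1.68 Å, is shorter than N7-C6, 1.84 Å. What is left unchanged by the exchange? By the calculation, the two members are about the same in the N7-C6 distance, the N7-C9 distance and the charge on N7, all at the transition state.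

What charge sits on the carbon that bears the varied group? On C9, the charge on C9 at the transition state of the iminomethyl (cis) member, 0.29 e, is more negative than that at the transition state of the vinyl member, 0.34 e. On the incoming carbon, the charge on C6 at the transition state of the vinyl member, 0.39 e, is more negative than that at the transition state of the iminomethyl (cis) member, 0.42 e.

Where along the change from reactants to product does each saddle point stand? As computed, the transition state is central in both members. The remaining question concerns the product side, and there the reaction energy in electronic energy at B3LYP-D3/TZVP in the gas phase (between the molecules of the two sides, each as the data set optimised it on its own) for the iminomethyl (cis) member, 3.5 kcal/mol, is higher than that for the vinyl member, 1.5 kcal/mol.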